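A: On seeing the structures, the forecaster thought of a ring contraction that expels a two-carbon unit. The reactant is `NC1CCC(=O)CC1=O`, a six-membered ring with two ketone groups and an amino group.

B: Which bonds change, as drawn?

A: With labels the step is `NC1C[CH2:6][C:7](=O)[CH2:5][C:9]1=O>>NC1C[CH2:6][C:9]1=O.O=[C:7]=[CH2:5]`. C6-C9 forms. C5-C9 breaks, and C6-C7 breaks. C5 and C7, with the oxygen on C7, leave as `[CH2:5]=[C:7]=O`, and what remains is the four-membered ring `NC1C[CH2:6][C:9]1=O`. The reacting atoms C5, C6, C7 and C9 make a ring of four at the saddle point.

B: What did the forecaster make of the substituents?

A: The forecaster reasoned that the groups present would do little to ease the reorganisation. It thought the carbonyl carbon C9 could accept the incoming C6. The amino group was mistakenly thought to be remote from the changing bonds; it sits on the carbon next to C9.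

B: And the two sides in energy?

A: The forecaster judged that a four-membered ketone and a cumulated fragment should be much less stable than the six-membered dione. A strongly endothermic and geometrically awkward step should, it argued, have a very high barrier. It expected a product-like transition state, with the old bonds expected to be largely broken and the new one expected to be well on.

B: Then the geometry. What does the saddle point look like?

A: The calculation gives C6-C9 at 2.02 Å and C5-C9 at 2.50 Å and C6-C7 at 2.05 Å at the transition state.

B: How are the bond orders defined?

A: A word on terms: by bond order is meant the Wiberg bond order in the IAO basis, by charge the IAO charge, at B3LYP-D3(BJ)/def2-SVP on the data set's geometries. The calculation then gives a C6-C9 bond order of 0.39 at the transition state, a C5-C9 bond order of 0.16 and a C6-C7 bond order of 0.37. For the bond inside the leaving fragment it gives a C5-C7 bond order of 1.47.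

B: How far has each bond come?

A: On the new bond: C6-C9 has made 40% of its change in bond order. On the two that break: C5-C9 has made 84% of its change in bond order, and C6-C7 has made 62% of its change in bond order. Over all three, the three forming and breaking bonds have made 62% of their change in bond order on average.

B: And the charges on the four reacting atoms?

A: For the two carbonyl carbons the calculation gives a charge of 0.37 e on C9 and a charge of 0.37 e on C7. For the two methylene carbons it gives a charge of -0.48 e on C5 and a charge of -0.35 e on C6.

B: Now the energies. Under which convention?

A: The convention is this: unless something else is named, an energy here is an electronic energy at B3LYP-D3/TZVP in the gas phase, and a barrier is counted from the reactant as the data set optimised it on its own. The energies are the RGD1 data set's own, at B3LYP-D3/TZVP; the set assigned the saddle point to this reaction with a trained classifier and reports no path followed from it at a DFT level; bond orders and charges are ours, at B3LYP-D3(BJ)/def2-SVP on the data set's geometries.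

B: How high is the climb?

A: The calculation gives a barrier of 88.5 kcal/mol in electronic energy at B3LYP-D3/TZVP in the gas phase (above the reactant as the data set optimised it on its own).

B: And the balance between the two sides?

A: The calculation gives a reaction energy of 45.7 kcal/mol in electronic energy at B3LYP-D3/TZVP in the gas phase (between the molecules of the two sides, each as the data set optimised it on its own). For the back reaction it gives a reverse barrier of 42.9 kcal/mol in electronic energy at B3LYP-D3/TZVP in the gas phase (above the separate products, each as the data set optimised it on its own).

B: Guess by guess, then. The barrier?

A: On the barrier: the blind forecast of 75.0 kcal/mol for the barrier in electronic energy at B3LYP-D3/TZVP in the gas phase (above the reactant as the data set optimised it on its own) came out 13.5 kcal/mol too low.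

B: The character of the saddle point?

A: On its position: the blind forecast that the transition state would be late holds: the saddle point is late.

B: The two lengths?

A: On the new bond: the blind forecast of 2.00 Å for C6-C9 at the transition state came out 0.02 Å too short, which counts as a hit. On the breaking bond to C7: the forecast of 2.20 Å for C6-C7 came out 0.15 Å too long, which counts as a hit.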